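Given `C[CH:5](C)[C:2](C)(N)[CH2:9][C:8](N)=O>>C[C:2](N)=[CH2:9].C[CH:5](C)[C:8](N)=O`, the forecaster thought of a four-center rearrangement. Look at the left side as drawn. The isopropyl carbon C5 sits on C2, which also carries a methyl group and an amino group, and the methylene carbon C9 joins C2 to the amide carbon C8. On the right side C2 and C9 make up an enamine, and the isopropyl group sits on the amide carbon. So C5-C8 forms, C2-C5 and C9-C8 break, and C2-C9 rises to a double bond, all in the same step. Neither side carries a charge.

The forecaster reasoned that no heteroatom would help the moving alkyl group. It pictured a ring of four carbons in which a secondary alkyl carbon would be partly bonded to two partners at once. The forecaster judged alkyl groups to be poor bridges of this kind. It argued that a thermal shift of this geometry could draw on no favourable orbital overlap. The nitrogen lone pair on C2 might ease things a little, and the carbonyl on C8 might take up the incoming group through its pi system. The forecaster expected these two effects only to soften the barrier.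

The forecaster then thought about distances. A secondary carbon coming at a trigonal carbonyl carbon while still bound to C2 would have to approach from a distance, so C5-C8 should stay long in the ring. The single bond C9-C8 should be stretched on the way. It reasoned that bond making and bond breaking would be roughly balanced in a four-center shift and that the reaction energy would be moderate. The transition state should therefore sit in the centre of the path.

Now the height of the climb. Unless something else is named, an energy here is an electronic energy at ωB97M-V/def2-TZVP on geometries from B3LYP-D3(BJ)/def2-SVP in the gas phase, and a barrier is counted from the minimum at the reactant end of the path. With the saddle point and the minima on both sides kept as optimised at B3LYP-D3(BJ)/def2-SVP, the barrier in electronic energy above the minimum at the reactant end of the path in the gas phase comes to 77.4 kcal/mol at B3LYP-D3(BJ)/def2-SVP, 85.0 kcal/mol at M06-2X/def2-TZVP and 84.7 kcal/mol at ωB97M-V/def2-TZVP. The blind forecast of 60.0 kcal/mol for the barrier in electronic energy above the minimum at the reactant end of the path at ωB97M-V/def2-TZVP//B3LYP-D3(BJ)/def2-SVP in the gas phase came out 24.7 kcal/mol too low. The step as a whole comes with a reaction energy in electronic energy between the minima at the two ends of the path at ωB97M-V/def2-TZVP//B3LYP-D3(BJ)/def2-SVP in the gas phase that comes to 13.0 kcal/mol.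

On to the distances, starting with the new bond. It comes to rest with a C5-C8 distance of 1.53 Å at the product end of the path, and the ring holds a C5-C8 distance of 2.11 Å at the transition state. The forecast of 2.20 Å for C5-C8 came out 0.09 Å too long, which counts as a hit. The old bond to the isopropyl carbon opens from a C2-C5 distance of 1.57 Å at the reactant end of the path to a C2-C5 distance of 2.64 Å at the transition state. The other breaking bond starts with a C9-C8 distance of 1.52 Å at the reactant end of the path and stands at a C9-C8 distance of 1.55 Å at the transition state. The forecast of 2.05 Å for C9-C8 came out 0.50 Å too long.

On the electronic side, charges are IAO charges and bond orders are Wiberg bond orders in the IAO basis, at B3LYP-D3(BJ)/def2-SVP. The bonds of the ring carry a C5-C8 bond order of 0.47 at the transition state, a C2-C5 bond order of 0.14 and a C9-C8 bond order of 0.89. Beside them stands a C2-C9 bond order of 1.04. The migrating carbon shows C5 with a charge of -0.10 e at the reactant end of the path and C5 with a charge of -0.27 e at the transition state. The carbon it leaves shows C2 with a charge of 0.16 e at the reactant end of the path and C2 with a charge of 0.29 e at the transition state.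

The motion across the top runs along a single imaginary frequency of 493i cm-1. Of the stretching of the three forming and breaking bonds in the imaginary mode, C5-C8 makes up 83%. The path runs in one stage, and along the path C5-C8 changes before C9-C8. Along the path C9-C8 lags behind C2-C5.

How far each bond has travelled comes next. C2-C5 has made 86% of its change in bond order at the transition state, and C5-C8 has made 50% of its change in bond order. C9-C8 has made 8% of its change in bond order. On average the three forming and breaking bonds stand at 48% of their change in bond order. The blind forecast that the transition state would be central holds: this is a central transition state.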